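In `CC(C)O[C:5](=[O:3])[CH:2]=[C:4]=[O:6].COC[CH:1]=[O:9]>>COC[C@H:1]1[O:3][C:5](OC(C)C)=[CH:2][C:4](=[O:6])[O:9]1`, an isopropoxy group sits on C5, the carbonyl carbon of an ester, with O3 as its carbonyl oxygen. Next to C5 stands C2, which bears one hydrogen and is doubly bonded to C4, and C4 is doubly bonded in turn to O6, so C2, C4 and O6 make up a ketene unit. The chain O3, C5, C2, C4 is therefore a run of four atoms joined by alternating double and single bonds, with one further double bond on C4 to O6. The other partner is an aldehyde: C1 bears one hydrogen and a methoxymethyl group, and O9 is its carbonyl oxygen. Each of the two atoms of that carbonyl group takes one end of the chain, so O3 ends up bonded to C1 and O9 to C4. No atom is lost, and the product is an adduct of the two partners.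

The product as drawn holds a six-membered ring with two oxygen atoms in it. Going round it, one passes C1, O3, C5, C2, C4 and O9. The reactants as drawn carry four double bonds among these atoms and the product two, one between C5 and C2 and one between C4 and O6. C4, now bonded to O6, O9 and C2, is the carbonyl carbon of a ring ester. C5 keeps the isopropoxy group and, with O3 also on it, is no longer a carbonyl carbon. C2 keeps its hydrogen and is now an alkene carbon of the ring. C1 carries O3, O9, a hydrogen and the methoxymethyl group, four different substituents, so it is a stereocentre, drawn with a single configuration.

No structure was relaxed in a solvent: each number there rests on single points at the gas-phase geometries and is set against the gas phase; energies are electronic, at B3LYP-D3(BJ)/def2-SVP, the barrier counted from the complex of the two partners; 0.5 kcal/mol or less counts as about the same. For this ring closure the calculation finds a barrier of 5.7 kcal/mol in the gas phase. For acetonitrile, the conductor-like model raises the barrier by 0.4 kcal/mol; SMD lowers it by 0.2 kcal/mol: both count as about the same as in the gas phase. For toluene, the conductor-like model raises the barrier by 0.3 kcal/mol; SMD leaves it unchanged to the tenth of a kcal/mol: both count as about the same as in the gas phase. In the conductor-like model the barrier comes out about the same in acetonitrile and in toluene: 0.1 kcal/mol apart. The charges are IAO charges. The labelled atoms are C1 and O9 of the aldehyde and O3, C5, C2, C4 and O6 of the partner with the ketene unit; at them O3-C1 forms, C4-O9 forms, C5-C2 rises to a double bond, O3-C5 drops to a single bond, C2-C4 drops to a single bond and C1-O9 drops to a single bond. The labelled atoms bear about as much charge, whatever its sign, at the transition state as at the reactant end of the path. In every 100 steps computed alike whose labelled atoms bear about as much charge, signs aside, at the transition state, acetonitrile in the conductor-like model lowers the barrier in 46, raises it in 18 and leaves it about the same in 36: this step belongs to the 36 with about the same barrier; in SMD acetonitrile leaves this step's barrier about the same.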